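I begin with the drawn structures: `C[C@@]1(C[C@H](C)[C@@]23CC[C@H]([C@H]3[C@](C)([C@H](OC(C)=O)C1)[C@H](C)CC2)O)[CH:8]=[CH2:4].C1(CCCCC1)[C:3]#[N+:5][O-:7]>>C[C@H]1C[C@@](C[C@@H](OC(=O)C)[C@@]2([C@@H](CC[C@]13CC[C@@H](O)[C@H]32)C)C)([C@H:8]1[O:7][N:5]=[C:3](C2CCCCC2)[CH2:4]1)C`. I read the left side before anything else. The substrate has a vinyl group. C8 is its inner carbon, bonded to a ring carbon that also bears a methyl group. C4 is its terminal methylene. The substrate also carries an acetate ester and a hydroxyl group, both outside the vinyl end. In the cyclohexyl nitrile oxide, C3 bears the cyclohexyl ring and is triply bonded to N5. N5 carries a formal positive charge and O7 a formal negative one.

Now the right side. C4-C3 forms. C8-O7 forms. C4-C8 drops to a single bond, and C3-N5 drops to a double bond. The product holds a new five-membered ring. The drawing shows a cycloaddition of a nitrile oxide to a terminal alkene.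

I take the forecast next. The forecaster saw the drawings, the bonds that change, the method and what was asked, but no number. The forecaster reasoned that C4 could reach C3 easily. It reasoned that O7 would have the harder approach, with C8 next to the quaternary carbon. The forecaster expected C4-C3 to be the shorter distance at the transition state. It expected both distances to be slightly longer than in the parent addition, because of the quaternary neighbour. The forecaster judged the nitrile oxide a reactive dipole that would need only moderate distortion. It thought the quaternary centre would add a little to the barrier. It thought contact between the cyclohexyl ring and the polycyclic skeleton would lower the barrier in the gas phase. The forecaster concluded with one figure for the barrier and one for each new bond.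

I commit to the calculation now, one item at a time. Both geometries and energies were taken from a neural network potential named OrbMol v2. The potential was built to copy ωB97M-V with def2-TZVPD. Energies and geometries both include a correction from a small network trained on like steps at the potential's target DFT level. For the energies, the zero is the separate molecules, in gas-phase electronic energy.

I ask about height. This step has a 13.7 kcal/mol barrier. The blind guess of 11.0 kcal/mol for the barrier lay 2.7 kcal/mol too low. Between the two sides lies a reaction energy that comes to -49.0 kcal/mol between the separate, relaxed molecules of the two sides. One initial conformer lies behind the barrier.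

I want the bonds next. GFN2-xTB supplied charges and Wiberg bond orders. The new bonds stand at C4-C3 with a bond order of 0.29 in the transition structure and C8-O7 with a bond order of 0.18. Beside them stand C4-C8 with a bond order of 1.68, C3-N5 with a bond order of 2.11 and N5-O7 with a bond order of 1.35. On the partners, the substrate has given up electron density at the transition state, and the cyclohexyl nitrile oxide has taken up electron density at the saddle point.

I go to the distances. For C4-C3 I write down a C4-C3 distance of 1.51 Å at the path's product end and a C4-C3 distance of 2.12 Å at the transition state. The guess of 2.22 Å for C4-C3 was 0.10 Å too long. Then C8-O7. The calculation places a C8-O7 distance of 1.44 Å at the product end of the path beside C8-O7 of length 2.33 Å at the transition state. The forecast of 2.42 Å for C8-O7 was 0.09 Å too long.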